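Drawn out, the reaction is `Clc1ccccc1[C:2]#[N+:9][S-:1].C[C:8]#[C:4]Br>>C[c:8]1[s:1][n:9][c:2](-c2ccccc2Cl)[c:4]1Br`. On the left, the nitrile sulfide `[S-:1][N+:9]#[C:2]c1ccccc1Cl` has a chain of three atoms: S1, N9 and C2. S1 is one end of the chain and carries the formal minus charge, N9 stands in the middle and carries the formal plus charge, and C2 is the other end, joined to N9 by a triple bond. C2 also bears a benzene ring, and that ring has a chlorine on the carbon next to the one attached to C2. The other reactant, `C[C:8]#[C:4]Br`, is a short alkyne: C4 and C8 are joined by a triple bond, with a bromine on C4 and a methyl group on C8. Each end of the alkyne bears exactly one group.

So each reactant offers two ends: S1 and C2 on the chain, C4 and C8 on the alkyne. Which end meets which? The product `C[c:8]1[s:1][n:9][c:2](-c2ccccc2Cl)[c:4]1Br` gives that as drawn: the methyl group stands on the ring carbon bonded to sulfur, and the bromine stands on the ring carbon bonded to the carbon that holds the chlorinated aryl group. By labels, two bonds form in this step, C2-C4 and S1-C8. The product is an isothiazole, with one five-membered ring made of one sulfur, one nitrogen and three carbons. The sulfur and the nitrogen of the starting chain stay bonded to each other, now as neighbours in that ring. Nothing leaves: every atom of both reactants is found in the product, and the bromine, the methyl group and the chlorinated aryl group each keep the carbon they started on.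

How high is the barrier to this ring closure? Each number in a solvent rests on single points at the gas-phase geometries, in electronic energy at B3LYP-D3(BJ)/def2-SVP, and is set against the gas phase; the barrier is counted from the complex of the two partners; up to 0.5 kcal/mol counts as about the same. For the cycloaddition the calculation finds a barrier of 17.6 kcal/mol in the gas phase. The conductor-like model raises the barrier by 0.8 kcal/mol in acetonitrile and raises it by 0.4 kcal/mol in toluene: the second counts as about the same as in the gas phase. SMD raises the barrier by 0.6 kcal/mol in acetonitrile and raises it by 0.4 kcal/mol in toluene: the second counts as about the same as in the gas phase. The conductor-like model and SMD lie within 0.5 kcal/mol of each other in the barrier, for each solvent. The charges are IAO charges. The labelled atoms are S1, N9 and C2 of the nitrile sulfide chain and C4 and C8 of the alkyne; C2-C4 and S1-C8 form, and C2-N9 and C4-C8, both drawn as triple bonds in the reactants, go down in bond order. Signs aside, the labelled atoms bear about as much charge at the transition state as at the reactant end of the path. In every 100 steps computed alike whose labelled atoms bear about as much charge, signs aside, at the transition state, acetonitrile in the conductor-like model lowers the barrier in 48, raises it in 17 and leaves it about the same in 35: this step belongs to the 17 with the higher barrier; in SMD acetonitrile raises this step's barrier.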